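We begin at the reactant end of the path, before any bond has started to change. Here is the whole step as drawn, with its labels: `CC(C)[C:4]1=[CH:8][C@@H:10]2[CH2:1][CH2:9][C@H:5]1[C:7](C#N)=[C:11]2C#N>>CC(C)[c:4]1[cH:8][cH:10][c:11](C#N)[c:7](C#N)[cH:5]1.[CH2:1]=[CH2:9]`. As drawn, from left to right, this step is a retro-Diels-Alder loss of an alkene from a bicyclooctadiene to an arene.

What do you have in front of you at this end? Take the reactant, `CC(C)[C:4]1=[CH:8][C@@H:10]2[CH2:1][CH2:9][C@H:5]1[C:7](C#N)=[C:11]2C#N`, and find its two bridgeheads, C10 and C5. Each carries one hydrogen, and three two-carbon bridges run between them. One bridge is C8 and C4, joined by a double bond. Another is C11 and C7, also joined by a double bond. The remaining bridge is saturated: C1 and C9, two methylene carbons. Any two of the bridges, with the bridgeheads, make a six-membered ring.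

Which bonds break? Two of them, C10-C1 and C5-C9, the links that tie the saturated bridge to the bridgeheads. And how many bonds form as drawn? None: every other change is a change of bond order between atoms already joined.

Follow the two carbons that leave. C1 and C9 go off as `[CH2:1]=[CH2:9]`, and C9-C1 rises to a double bond. Now take the six carbons that stay: C10, C8, C4, C5, C7 and C11. They make up the ring of `CC(C)[c:4]1[cH:8][cH:10][c:11](C#N)[c:7](C#N)[cH:5]1`. C10-C8, C10-C11, C4-C5 and C5-C7 are drawn single in the reactant, and each gains double-bond character. C8-C4 and C7-C11, the two drawn double bonds, come down in bond order and end as ring bonds of the arene.

What does this step carry at its reacting atoms? C7 and C11 each bear a cyano group, and these two carbons are neighbours in the ring. C4 bears an isopropyl group, and C8 bears a hydrogen. Now look at the bridgeheads from there. C5 stands between C4 and C7, so its ring neighbours carry the isopropyl group and one cyano group. C10 stands between C8 and C11, so its ring neighbours carry a hydrogen and the other cyano group. C1 and C9 bear hydrogens alone. In the arene, the two cyano groups stand on adjacent carbons, and C5 with its hydrogen stands between C4 and C7.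

At B3LYP-D3(BJ)/def2-SVP in the gas phase: electronic energies, counted from the minimum at the reactant end of the path; a bond's progress is the share made of its change in Wiberg bond order between the path's two ends. The barrier comes to 31.2 kcal/mol, the reaction energy to -0.1 kcal/mol. The saddle point in numbers: C10-C1 2.12 Å (bond order 0.45) and C5-C9 2.11 Å (bond order 0.46). 52%: so far, on the mean, the two breaking bonds have come at the saddle point; over 43 steps of the class, computed alike, the median is 50%, and the middle eight tenths run from 49% to 50%: this step lies over the upper end of that span. Halved at the median of their reaction energies, -10.3 kcal/mol, these steps show a median of 49% at the saddle points of the more downhill half and of 50% in the other half: within a point of each other: in this class the two halves do not part; this step is of the less downhill half. Beside two other classes computed alike, from the most downhill on, each with its median reaction energy and the median of how far the bonds have come at its saddle points: a loss of carbon dioxide from a dioxazolone to an isocyanate (the Lossen type), 65 steps: -46.0 kcal/mol, 45%; this step's class, 43 steps: -10.3 kcal/mol, 50%; a [2+2] cycloreversion of a cyclobutanone to a ketene and an alkene, 32 steps: +22.7 kcal/mol, 52%. Eight of ten or more of the steps of this step's class keep within one point of its median; allow for as much on a next step of the class. On the same geometries the more reliable ωB97M-V/def2-TZVP gives this step a barrier of 37.2 kcal/mol and a reaction energy of +3.5 kcal/mol. In electronic energy the step is therefore uphill, not downhill. At ωB97M-V/def2-TZVP the median reaction energy for this step's class would be about -5 kcal/mol in place of -10.3 kcal/mol.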